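`CC(=O)[N-:6]/[N+:2](C)=[N:4]/C.C[CH:3]=[CH2:9]>>CC(=O)[N:6]1[N:2](C)[N:4](C)[CH2:9][C@H:3]1C`

`CC(=O)[N-:6]/[N+:2](C)=[N:4]/C.CO[CH:3]=[CH2:9]>>CO[C@@H:3]1[N:6](C(C)=O)[N:2](C)[N:4](C)[CH2:9]1`

Read from left to right, both reactions drawn here are of one class: each is a 1,3-dipolar cycloaddition of an azimine to an alkene.

One change between the two drawings: the group on C3 of the alkene is a methyl group in the methyl member and a methoxy group in the methoxy member. The azimine is the same molecule in both, a chain of three nitrogens N4, N2, N6, with a formal plus on the middle atom N2 and a formal minus on N6. N6 carries an acetyl group, N2 and N4 carry one methyl group each, and N2 and N4 are joined by a double bond as drawn. The partner is propene in the methyl member and methyl vinyl ether in the methoxy member; C3 and C9 are the two alkene carbons, and C9 is the bare methylene end. Two bonds form, N4-C9 and N6-C3. Nothing drawn breaks: N4-N2 drops to a single bond, and C9-C3 drops to a single bond. Note to self: the varied group stands directly on C3, an atom that takes one of the new bonds. Each product is a neutral, saturated five-membered ring running N6, N2, N4, C9, C3, a triazolidine with the acetyl group on N6, methyl groups on N2 and N4, and the varied group on C3.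

A gap is called only where it is larger than 1.0 kcal/mol; the kind of energy and the level stay the same throughout: electronic energy, at B3LYP-D3(BJ)/def2-SVP; both members' barriers are counted from the separated molecules; one set of geometries, from the gas phase, serves both media. Each member's transition state is the exo one; the endo paths are not compared here.

In the gas phase, the methyl member has a barrier of 6.5 kcal/mol and the methoxy member one of 5.0 kcal/mol: the two lie 1.5 kcal/mol apart, and the methoxy member has the lower barrier.

In a conductor-like polarizable continuum model of toluene one finds a barrier of 8.5 kcal/mol for the methyl member and of 7.3 kcal/mol for the methoxy member; between the two lies a gap of 1.2 kcal/mol, the methoxy member being the lower.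

Set against the gas phase, the conductor-like model of toluene moves the methyl member's barrier by +2.0 kcal/mol and the methoxy member's by +2.3 kcal/mol; with its sign, as the methoxy member's barrier less the methyl member's, the gap reads -1.5 kcal/mol and then -1.2 kcal/mol: a move of 0.3 kcal/mol.

Among 133 counted pairs that 124 reactions of the class form, the sizes of the moves have these medians: 2.7 kcal/mol for a barrier, 0.5 kcal/mol for a gap; for eight of ten gaps the move is 1.0 kcal/mol or less; taken over the 78 pairs whose gap is called in the gas phase: the same order in the conductor-like model of toluene in 62, the other order in none, too close to call in 16; the class's count takes in this pair too.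

As for a further pair of this class, carry the gap over from the gas phase to the conductor-like model of toluene unchanged and allow 1.0 kcal/mol, which covers eight cases of ten; a barrier by itself moves by 2.7 kcal/mol in the median, at least twice as far as a gap (0.5 kcal/mol); these numbers are on the change of medium alone, not on how true the continuum model is.

Here the gap moves by 0.3 kcal/mol, which is within the allowance of 1.0 kcal/mol; the order of the two holds, with the methoxy member the lower in the gas phase as in the conductor-like model of toluene.

How often such an estimate holds was counted on some computed cases of the class; for further cases it may hold less often.

Outside that comparison, for steps of this kind the more reliable ωB97M-V/def2-TZVP puts the gas-phase barrier about 7 kcal/mol higher than B3LYP-D3(BJ)/def2-SVP does.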